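The reactant end of the path, before any bond has started to change, holds two molecules, and the change as drawn is `CO/[CH:5]=[CH:4]/C#N.C[C:1](=[O:9])[O:7][OH:3]>>CO[C@H:5]1[C@H:4](C#N)[O:3]1.C[C:1]([OH:9])=[O:7]`. The step drawn here, read from left to right, is an epoxidation of an alkene by a peracid (the Prilezhaev reaction).

One molecule is the alkene `CO/[CH:5]=[CH:4]/C#N`. C5 and C4 are joined by its double bond, and each of these two carbons bears one hydrogen. C5 carries a methoxy group through the oxygen of that group, and C4 carries a cyano group through the carbon of that group. Each reacting carbon thus has one substituent, and the two substituents stand on opposite ends of the double bond.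

The other molecule is peracetic acid, `C[C:1](=[O:9])[O:7][OH:3]`. Its chain runs from a methyl group to the carbonyl carbon C1, and on through O7 and O3 to the hydrogen H3. C1 holds O9 by a double bond and O7 by a single bond. O7 is bonded to O3, and O3 holds H3.

Across the arrow, O3 passes from the peracid to the alkene. The new carbon-oxygen bonds C5-O3 and C4-O3 form. C5-C4 drops to a single bond. In the epoxide `CO[C@@H:5]1[O:3][C@H:4]1C#N`, C5, C4 and O3 make up a ring of three atoms. The methoxy group remains on C5, and the cyano group remains on C4.

The peracid changes at four of its heavy atoms. O3-O7 breaks, and O3-H3 breaks. H3 moves to the carbonyl oxygen, where H3-O9 forms. O7-C1 rises to a double bond, and C1-O9 drops to a single bond. The carbonyl oxygen of the peracid is thereby the hydroxyl oxygen of the product, acetic acid `C[C:1](=[O:7])[OH:9]`, and O7 is its new carbonyl oxygen.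

Three bonds form, two break and three change their order, all within this one step, and the path followed from its saddle point runs down to these two ends.

At B3LYP-D3(BJ)/def2-SVP in the gas phase: electronic energies, counted from the complex of the two partners; a bond's progress is the share made of its change in Wiberg bond order between the path's two ends. The step has a barrier of 24.6 kcal/mol and a reaction energy of -45.2 kcal/mol. The saddle point in numbers: C5-O3 2.26 Å (bond order 0.19), C4-O3 1.88 Å (bond order 0.43), H3-O9 1.53 Å (bond order 0.20), O3-H3 1.03 Å (bond order 0.66) and O3-O7 1.93 Å (bond order 0.43). 32%: so far, on the mean, the several forming and breaking bonds have come at the saddle point; over 120 steps of the class, computed alike, the median is 28%, and the middle eight tenths run from 23% to 32%: this step lies at the upper edge of that span, within a point of its end. Cut in two at their median reaction energy, -52.6 kcal/mol, these steps part so: the more downhill half has its saddle points at a median of 27%, the other half at 29%: in this class the bonds have come less far at the saddle points of the more downhill steps; this step is of the less downhill half. Three classes, computed alike and ordered by their median reaction energies, each with that median and, behind it, the median of how far the bonds have come at its saddle points: this step's class, 120 steps: -52.6 kcal/mol, 28%; a six-electron ring closure of a dienylketene to a cyclohexa-2,4-dienone, 94 steps: -28.2 kcal/mol, 28%; a cheletropic loss of sulfur dioxide from a 3-sulfolene to a diene, 408 steps: +1.1 kcal/mol, 54%. Within 5 points of the median of this step's class: there lie eight of ten or more of its steps, and so much a next step of the class has to allow for; less far the more downhill that next step is. At the more reliable ωB97M-V/def2-TZVP the median reaction energy for the cheletropic loss of sulfur dioxide from a 3-sulfolene to a diene would be about +14 kcal/mol in place of +1.1 kcal/mol.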